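`C[N:6]1[C@H:3]2[C@H]3C[C@@H:1]1[C@H:2]32`

Reading the drawing: a methyl group sits on N6, the one substituent outside the ring skeleton. Each of C1, C2 and C3 carries one hydrogen and no other group. C1 has a methylene next to it, and that methylene is bonded to the one other ring carbon without a label, which also carries one hydrogen. C2 and C3 are both bonded to that unlabelled carbon, so these three carbons make a cyclopropane. N6 is a tertiary amine nitrogen with three carbons on it: the methyl carbon, C1 and C3. The step as drawn: `C[N:6]1[C@H:3]2[C@H]3C[C@@H:1]1[C@H:2]32>>C/[N:6]=[CH:1]\CC1[CH:3]=[CH:2]1`. Steps of two public data sets, computed anew, with the same pattern of forming, breaking and order-changing bonds between the same elements make up its class.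

The reactant is a saturated tricyclic amine with six skeleton atoms, five carbons and the nitrogen. Besides the cyclopropane it holds a four-membered ring of N6, C3, C2 and C1, and another four-membered ring of C1, C2, the unlabelled carbon and the methylene. C1-C2 belongs to both four-membered rings.

Two bonds break: C1-C2 and N6-C3. C3-C2 rises to a double bond, and N6-C1 rises to a double bond. No bond forms between atoms that were apart in the reactant. In the transition state the reacting atoms C1, C2, C3 and N6 form a ring of four atoms.

The product is an open-chain imine with a cyclopropene at its end: the new double bonds are C3-C2, inside the three-membered ring, and N6-C1, and the methylene now joins the imine carbon C1 to the saturated carbon of the cyclopropene.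

Barriers from the minimum at the reactant end of the path, in electronic energy, in the gas phase, on geometries optimised at B3LYP-D3(BJ)/def2-SVP. Between M06-2X/def2-TZVP and ωB97M-V/def2-TZVP this step's barrier moves by +1.5 kcal/mol: from 88.3 kcal/mol to 89.8 kcal/mol. Its class, 85 steps computed alike, has a median of +0.6 kcal/mol for that change, with eight of ten from -0.3 kcal/mol to +1.7 kcal/mol: this step lies inside that span. The barrier at M06-2X/def2-TZVP with the class's median added came within 1.1 kcal/mol of the barrier at ωB97M-V/def2-TZVP in eight of ten or more of these steps: allow for as much on a next step of the class. This step's own sum, 88.9 kcal/mol, misses its barrier at ωB97M-V/def2-TZVP by 0.9 kcal/mol: within the allowance; with nothing added the two barriers lie 1.5 kcal/mol apart; this step is one of the 85 steps counted.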